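Exam question: for the step `CC[C:2]#[N+:8][CH2-:4].c1ccc([C:5]#[CH:7])nc1>>CC[C:2]1=[N:8][CH2:4][C:5](c2ccccn2)=[CH:7]1`, name the bonds that form, place the transition state on the path and give the barrier.

At the reactant end there are two molecules. One, `CC[C:2]#[N+:8][CH2-:4]`, has an ethyl group on C2. C2 is joined by a triple bond to N8, which carries a positive formal charge, and N8 is bonded to C4, a methylene end with a negative formal charge. The other, `c1ccc([C:5]#[CH:7])nc1`, has a triple bond between C5 and C7. C7 carries a hydrogen atom, and C5 carries a pyridine ring, attached at the ring carbon next to the nitrogen atom. The step drawn here, read from left to right, is a 1,3-dipolar cycloaddition of a nitrile ylide to an alkyne.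

C2 and C4 are the two ends of the three-atom chain C2, N8, C4, and C5 and C7 are the two ends of the triple bond. Two bonds form: C2-C7 and C4-C5. The product `CC[C:2]1=[N:8][CH2:4][C:5](c2ccccn2)=[CH:7]1` holds a five-membered ring. The ring atoms are C2, N8, C4, C5 and C7, with a double bond between C5 and C7 and another between C2 and N8, and the ethyl group stays on C2 and the pyridine ring on C5. No formal charge remains on N8 or C4. What stands open is the position of the transition state on the path and its height.

The setting, unless another is named: electronic energy, B3LYP-D3(BJ)/def2-SVP, the gas phase, with a barrier measured from the complex of the two partners. By bond order is meant the Wiberg bond order in the IAO basis.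

The atoms to watch are C2 with C7, and C4 with C5. At 1% of the stretch of the path in which the bonds change, the electronic energy at B3LYP-D3(BJ)/def2-SVP in the gas phase is 5.9 kcal/mol above the complex of the two partners, with C2-C7 at 2.66 Å (bond order 0.08), C4-C5 at 2.98 Å (0.04).

Where does the transition state lie? The transition state is reached at 28% of the stretch of the path in which the bonds change.

What do C2, C7, C4 and C5 show at that point? At 28% of the stretch of the path in which the bonds change, the electronic energy at B3LYP-D3(BJ)/def2-SVP in the gas phase is 8.3 kcal/mol above the complex of the two partners, with C2-C7 at 2.35 Å (bond order 0.24), C4-C5 at 2.67 Å (0.14).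

How high is the barrier? The calculation gives an 8.3 kcal/mol barrier above the complex of the two partners, in electronic energy at B3LYP-D3(BJ)/def2-SVP in the gas phase. Beside it stands a 10.1 kcal/mol barrier above the complex of the two partners, in electronic energy at ωB97M-V/def2-TZVP//B3LYP-D3(BJ)/def2-SVP in the gas phase.

Is that transition state early or late? Early or late is judged here by the bond orders: on average the two forming bonds have come 17% of their way at the transition state (early under 40%, late over 60%), which makes it early; the place on the way, in per cent of the stretch, is a second measure. The path runs in one stage.

C2-C7 and C4-C5 are the bonds to read at the last point told here. At 99% of the stretch of the path in which the bonds change, the electronic energy at B3LYP-D3(BJ)/def2-SVP in the gas phase is 66.7 kcal/mol below the complex of the two partners, with C2-C7 at 1.59 Å (bond order 1.03), C4-C5 at 1.58 Å (0.96). At 99% of that stretch the path is not yet at its end: the energy there lies 24.9 kcal/mol above the minimum at the product end of the path. The calculation finds a reaction energy of -91.6 kcal/mol between the minima at the two ends of the path, in electronic energy at B3LYP-D3(BJ)/def2-SVP in the gas phase.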